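In `COC[C:9]1=[CH:1]CCC[C@H:2]1[N:3]=[N+:5]=[N-:6]>>COC[C:9]1=[CH:2]CCC[C@@H:1]1[N:6]=[N+:5]=[N-:3]`, the bond to make is N6-C1 and the bond to break is N3-C2. As drawn, from left to right, this step is a [3,3]-sigmatropic shift of an allylic azide (Winstein rearrangement). The two sides of this step are mirror images of one molecule, which a drawing without stereo marks does not show: the step is degenerate.

On the left stands a cyclohexene, a six-membered carbon ring with its double bond between C9 and C1. C9 carries a methoxymethyl group. C1 carries one hydrogen and leads through three ring methylene groups to C2. C2 is the stereocentre of this molecule: it holds one hydrogen and the azide, which is tied on through N3. The azide chain runs N3, N5, N6, with the formal positive charge on the middle atom N5 and the formal negative charge on the end atom N6. The atoms C1, C9 and C2 make up the three-carbon part of the shift, and N3, N5 and N6 the three-nitrogen part. On the right stands a cyclohexene again, now with the azide on C1, tied on through N6, and with N3 as the free end bearing the formal negative charge. C9-C1 drops to a single bond and C2-C9 rises to a double bond. C1 is the stereocentre of this molecule and holds one hydrogen, and C2 is an alkene carbon with one hydrogen.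

A reaction energy is the difference between the reactant and the product, each at its lowest located minimum; the two levels differ in how the energy is computed, not in the structures: the geometries are those of B3LYP-D3(BJ)/def2-SVP; all energies are electronic energies in the gas phase. For this step the calculation gives a reaction energy of -0.2 kcal/mol at B3LYP-D3(BJ)/def2-SVP and of 0.0 kcal/mol at ωB97M-V/def2-TZVP; that is a shift of +0.2 kcal/mol. Over 108 counted steps of this class, the median shift is -1.6 kcal/mol, with eight of ten between -2.5 kcal/mol and -0.5 kcal/mol; this step is not among those counted; it lies over that span. With a further step of this class in hand, the estimate of the reaction energy at ωB97M-V/def2-TZVP is the value at B3LYP-D3(BJ)/def2-SVP less 1.6 kcal/mol, give or take 1.1 kcal/mol, as far as that span reaches from the median; the margin is on the shift between the two levels alone, not on how accurate either level is. Worked on this step, -0.2 kcal/mol less 1.6 kcal/mol makes -1.8 kcal/mol, where ωB97M-V/def2-TZVP gives 0.0 kcal/mol; the difference, 1.8 kcal/mol, is outside the margin.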